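`CCC/[CH:3]=[S+:5]/[O-:2].FC(F)(F)[C:9]#[CH:1]`

We start with the groups on the board. A propyl chain sits on C3, and C3 carries a double bond to S5, which bears O2 with its formal negative charge. The partner has a trifluoromethyl group on C9 and a hydrogen on C1. The reaction as drawn is `CCC/[CH:3]=[S+:5]/[O-:2].FC(F)(F)[C:9]#[CH:1]>>CCC[C@@H:3]1[S:5][O:2][CH:1]=[C:9]1C(F)(F)F`.

As drawn, from left to right, this step is a 1,3-dipolar cycloaddition of a sulfine (a thiocarbonyl oxide) to an alkyne.

C3-C9 and O2-C1 are the two bonds that form, and a ring of five atoms closes in the product. C3-S5 drops to a single bond, and the triple bond between C9 and C1 is a double bond in the product.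

How high is the barrier to this? In which kind of energy do we quote it, and from which starting point do we count?

We need a convention before any energy: unless something else is named, an energy here is an electronic energy at ωB97M-V/def2-TZVP on geometries from B3LYP-D3(BJ)/def2-SVP in the gas phase, and a barrier is counted from the separated molecules. On that footing, the calculation has a 16.1 kcal/mol barrier in electronic energy above the separated molecules at ωB97M-V/def2-TZVP//B3LYP-D3(BJ)/def2-SVP in the gas phase.

Now we walk through the kinds of energy. Zero-point energy is the vibrational energy that a molecule keeps even in the lowest state of each of its modes. With that term included, the saddle point stands at a 17.1 kcal/mol barrier in electronic energy with zero-point energy above the separated molecules at ωB97M-V/def2-TZVP//B3LYP-D3(BJ)/def2-SVP in the gas phase. Enthalpy brings us to a 16.7 kcal/mol barrier in enthalpy above the separated molecules at ωB97M-V/def2-TZVP//B3LYP-D3(BJ)/def2-SVP in the gas phase. Moving on to free energy, we reach a 29.1 kcal/mol barrier in free energy (harmonic, 1 atm) above the separated molecules at ωB97M-V/def2-TZVP//B3LYP-D3(BJ)/def2-SVP in the gas phase. Treating the low modes differently gives a 30.1 kcal/mol barrier in free energy (low modes after Grimme, 1 atm) above the separated molecules at ωB97M-V/def2-TZVP//B3LYP-D3(BJ)/def2-SVP in the gas phase. Next comes the standard state, with a 27.2 kcal/mol barrier in free energy (harmonic, 1 M) above the separated molecules at ωB97M-V/def2-TZVP//B3LYP-D3(BJ)/def2-SVP in the gas phase. Applying both changes, we arrive at a 28.2 kcal/mol barrier in free energy (low modes after Grimme, 1 M) above the separated molecules at ωB97M-V/def2-TZVP//B3LYP-D3(BJ)/def2-SVP in the gas phase.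

Every count so far begins from the separated molecules. The two partners also form a complex, and that is a starting point of its own. Counted from there, the calculation has a 21.8 kcal/mol barrier in electronic energy above the complex of the two partners at ωB97M-V/def2-TZVP//B3LYP-D3(BJ)/def2-SVP in the gas phase. In free energy, the same complex gives a 23.8 kcal/mol barrier in free energy (low modes after Grimme, 1 M) above the complex of the two partners at ωB97M-V/def2-TZVP//B3LYP-D3(BJ)/def2-SVP in the gas phase.

How far apart do the two starting points lie? Counted from the complex of the two partners the barrier in electronic energy at B3LYP-D3(BJ)/def2-SVP in the gas phase is 9.0 kcal/mol higher than counted from the separated molecules. The depth of the complex is no sharp number here: in a double-zeta basis close partners borrow each other's basis functions, and that lowers both the complex and the transition state by a few kcal/mol against the separated molecules.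

Now we turn to where the step leads. The step has a reaction energy of -53.4 kcal/mol in electronic energy between the minima at the two ends of the path at ωB97M-V/def2-TZVP//B3LYP-D3(BJ)/def2-SVP in the gas phase. We also have a reaction energy of -64.1 kcal/mol in electronic energy between the minima at the two ends of the path at B3LYP-D3(BJ)/def2-SVP in the gas phase.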